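`COC(=O)C[CH2:6][C:9](=O)[N:4]=[N+:1]=[N-:8]`

C6-N4 has to be made, and C6-C9 and N4-N1 have to be broken, in the reaction as drawn: `COC(=O)C[CH2:6][C:9](=O)[N:4]=[N+:1]=[N-:8]>>COC(=O)C[CH2:6][N:4]=[C:9]=O.[N:1]#[N:8]`. The step drawn here, read from left to right, is a Curtius rearrangement.

The reactant, `COC(=O)C[CH2:6][C:9](=O)[N:4]=[N+:1]=[N-:8]`, is an acyl azide with a methyl ester group at the far end of its carbon chain. C9 bears a double-bonded oxygen, the methylene carbon C6 and the azide nitrogen N4. The azide group is a chain of three nitrogens, N4, N1 and N8. N4 is joined to C9 by a single bond and to N1 by a double bond, and N1 is joined to N8 by a double bond. N1 carries a positive formal charge and N8 a negative one. C6 bears two hydrogens and is bonded to C9 and to a second methylene group, which leads on to the ester group. The reactant contains no ring.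

C6-C9 breaks and C6-N4 forms, so C6 exchanges C9 for N4 as a bonding partner and keeps its two hydrogens and the rest of the chain. N4-N1 breaks, which separates N1 and N8 from the organic fragment as dinitrogen, `[N:1]#[N:8]`, and N1-N8 rises to a triple bond. C9-N4 rises to a double bond. The organic product, `COC(=O)C[CH2:6][N:4]=[C:9]=O`, is an isocyanate: N4 now bears C6 and C9, and C9 bears N4 and its oxygen, each by a double bond.

On geometries from B3LYP-D3(BJ)/def2-SVP throughout: electronic energies in the gas phase, with barriers from the reactant at its lowest located minimum. At B3LYP-D3(BJ)/def2-SVP this step's barrier is 38.0 kcal/mol, at ωB97M-V/def2-TZVP 29.7 kcal/mol: a move by -8.3 kcal/mol. Of its class 203 steps are computed alike: for them that move has a median of -8.0 kcal/mol, and eight of ten lie between -9.1 kcal/mol and -7.2 kcal/mol: this step lies inside that span. Add the class's median to a barrier at B3LYP-D3(BJ)/def2-SVP: in eight of ten or more of these steps the sum lay within 1.1 kcal/mol of the barrier at ωB97M-V/def2-TZVP; on a next step of the class allow for as much. This step's own sum, 30.0 kcal/mol, misses its barrier at ωB97M-V/def2-TZVP by 0.3 kcal/mol: within the allowance.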